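`C[C@@H:5]([C:2](c1ncco1)=[O:9])[Si:1](C)(C)C`

A: In the reactant, C5 carries a methyl group, a hydrogen and the trimethylsilyl group through Si1. Its neighbour C2 carries the carbonyl oxygen O9 and an oxazole ring. The step as drawn is `C[C@@H:5]([C:2](c1ncco1)=[O:9])[Si:1](C)(C)C>>C/[CH:5]=[C:2](/c1ncco1)[O:9][Si:1](C)(C)C`.
B: Which bonds change?
A: Si1-O9 forms and Si1-C5 breaks. C2-O9 drops to a single bond, and C5-C2 rises to a double bond. As drawn, from left to right, this step is a 1,3-shift of a silyl group from carbon to oxygen.
B: What would one expect from those structures?
A: The forecaster reasoned that silicon would tolerate an expanded coordination sphere. It expected Si1-O9 to change before Si1-C5, because the lone pairs on O9 should be good nucleophiles toward silicon. C5 would then behave as a developing carbanion stabilized by the carbonyl group and the oxazole ring.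
B: And the height of the climb?
A: The forecaster argued that the cyclic arrangement around Si1 would have to be paid for in the barrier. The rehybridization of C5 and silicon should add to that cost.
B: What about the position of the transition state and the shape of the path?
A: The forecaster expected a central transition state with partial bonds of comparable length. The path should run through it in one stage without an intermediate.
B: Then follow the path from the reactant end.
A: For the numbers, the level is B3LYP-D3(BJ)/def2-SVP in the gas phase and the energies are given in electronic energy, unless something else is named; a barrier is counted from the minimum at the reactant end of the path. By bond order is meant the Wiberg bond order in the IAO basis, by charge the IAO charge. The bonds to watch are Si1-O9 and Si1-C5. 1% into the stretch of the path in which the bonds change, the electronic energy at B3LYP-D3(BJ)/def2-SVP in the gas phase stands at 17.1 kcal/mol above the minimum at the reactant end of the path; Si1-O9 is 2.52 Å long (bond order 0.07), Si1-C5 is 1.97 Å long (0.74).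
B: Where does the transition state lie?
A: The transition state lies at 50% of the stretch of the path in which the bonds change.
B: How high does it stand?
A: The calculation gives a barrier in electronic energy above the minimum at the reactant end of the path at ωB97M-V/def2-TZVP//B3LYP-D3(BJ)/def2-SVP in the gas phase that comes to 35.7 kcal/mol. Beside it stands a barrier in electronic energy above the minimum at the reactant end of the path at B3LYP-D3(BJ)/def2-SVP in the gas phase that comes to 39.0 kcal/mol. The blind forecast of 28.0 kcal/mol for the barrier in electronic energy above the minimum at the reactant end of the path at B3LYP-D3(BJ)/def2-SVP in the gas phase was 11.0 kcal/mol too low.
B: Now the position of that saddle point, by bond order.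
A: The blind forecast that the transition state would be central holds: the two forming and breaking bonds have made 52% of their change in bond order at the transition state, on average: by that measure (under 40% early, over 60% late) it is central; where it lies on the way, in per cent of the stretch, is another measure.
B: Do Si1-O9 and Si1-C5 change together or one after the other?
A: Si1-O9 is half changed at 53% of the stretch of the path in which the bonds change. Si1-C5 is half changed at 45% of that stretch. The blind forecast that Si1-O9 would change before Si1-C5 along the path has the numbers leaning against it: they put Si1-C5 ahead, though not by enough on every measure for a firm call.
B: And the overall shape of the path?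
A: The forecast that the path would run in one stage holds: the path runs in one stage.
B: What do Si1-O9 and Si1-C5 look like beyond the saddle point?
A: 76% into the stretch of the path in which the bonds change, the electronic energy at B3LYP-D3(BJ)/def2-SVP in the gas phase stands at 28.8 kcal/mol above the minimum at the reactant end of the path; Si1-O9 is 1.84 Å long (bond order 0.57), Si1-C5 is 2.61 Å long (0.09). At 76% of that stretch the path is not yet at its end: the energy there lies 40.6 kcal/mol above the minimum at the product end of the path. The whole step comes with a reaction energy in electronic energy between the minima at the two ends of the path at B3LYP-D3(BJ)/def2-SVP in the gas phase that comes to -11.8 kcal/mol.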